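In `C[CH:3]=[N+:1]=[N-:7].COC(=O)[CH:5]=[C:4](C)C>>COC(=O)[C@@H:5]1[N:7]=[N:1][C@@H:3](C)[C:4]1(C)C`, C3 carries one methyl group and one hydrogen, C4 carries two methyl groups, and C5 carries one hydrogen and the ester group. C3 and N7 are the ends of the diazo unit, and N1 stands between them. Two bonds form, C3-C4 and N7-C5, while C3-N1 and C4-C5 each drop to a single bond. The product is a ring of five atoms, C3, N1, N7, C5 and C4, with a nitrogen-nitrogen double bond in it.

As drawn, from left to right, this step is a 1,3-dipolar cycloaddition of a diazo compound to an alkene.

The forecaster reasoned that the ester group would lower the empty orbital of the alkene and so lower the barrier. It reasoned that the methyl group on C3 would raise the filled orbital of the dipole and help in the same direction. It expected the two methyl groups on C4 to raise the barrier again. The forecaster reasoned that two pi bonds would give way to two sigma bonds and a strengthened nitrogen-nitrogen bond, but was mistaken about that last bond, which is drawn double on both sides and in fact loses the partial triple-bond character it has in the diazo compound. It expected an exothermic step tempered by the cost of the substituted ring.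

For the energies, unless something else is named, an energy here is an electronic energy at ωB97M-V/def2-TZVP on geometries from B3LYP-D3(BJ)/def2-SVP in the gas phase, and a barrier is counted from the separated molecules. The calculation arrives at a barrier in electronic energy above the separated molecules at ωB97M-V/def2-TZVP//B3LYP-D3(BJ)/def2-SVP in the gas phase that comes to 13.3 kcal/mol. On the height of this climb, the blind forecast of 19.0 kcal/mol for the barrier in electronic energy above the separated molecules at ωB97M-V/def2-TZVP//B3LYP-D3(BJ)/def2-SVP in the gas phase came out 5.7 kcal/mol too high.

The kind of energy is the next thing to fix. Zero-point energy comes next, with a barrier in electronic energy with zero-point energy above the separated molecules at ωB97M-V/def2-TZVP//B3LYP-D3(BJ)/def2-SVP in the gas phase that comes to 15.1 kcal/mol. Enthalpy brings a barrier in enthalpy above the separated molecules at ωB97M-V/def2-TZVP//B3LYP-D3(BJ)/def2-SVP in the gas phase that comes to 14.1 kcal/mol. The free energy of activation is the difference in Gibbs free energy between the saddle point and the starting state, and it is the quantity that enters the rate constant. The harmonic treatment has a barrier in free energy (harmonic, 1 atm) above the separated molecules at ωB97M-V/def2-TZVP//B3LYP-D3(BJ)/def2-SVP in the gas phase that comes to 28.7 kcal/mol. With the low modes after Grimme, the step has a barrier in free energy (low modes after Grimme, 1 atm) above the separated molecules at ωB97M-V/def2-TZVP//B3LYP-D3(BJ)/def2-SVP in the gas phase that comes to 29.0 kcal/mol. The molar standard state brings a barrier in free energy (harmonic, 1 M) above the separated molecules at ωB97M-V/def2-TZVP//B3LYP-D3(BJ)/def2-SVP in the gas phase that comes to 26.8 kcal/mol, and the low-mode treatment on that state brings a barrier in free energy (low modes after Grimme, 1 M) above the separated molecules at ωB97M-V/def2-TZVP//B3LYP-D3(BJ)/def2-SVP in the gas phase that comes to 27.1 kcal/mol.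

The zero of the count is a choice of its own, and the two partners also form a complex at the reactant end of the path. Counted from there, the step has a barrier in electronic energy above the complex of the two partners at ωB97M-V/def2-TZVP//B3LYP-D3(BJ)/def2-SVP in the gas phase that comes to 17.8 kcal/mol. The same zero carries a barrier in free energy (harmonic, 1 atm) above the complex of the two partners at ωB97M-V/def2-TZVP//B3LYP-D3(BJ)/def2-SVP in the gas phase that comes to 23.7 kcal/mol. With the low modes after Grimme, it carries a barrier in free energy (low modes after Grimme, 1 atm) above the complex of the two partners at ωB97M-V/def2-TZVP//B3LYP-D3(BJ)/def2-SVP in the gas phase that comes to 21.7 kcal/mol.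

The step leads to the ring. The calculation reaches a reaction energy of -35.5 kcal/mol in electronic energy between the separate, relaxed molecules of the two sides at ωB97M-V/def2-TZVP//B3LYP-D3(BJ)/def2-SVP in the gas phase. The blind forecast of -33.0 kcal/mol for the reaction energy in electronic energy between the separate, relaxed molecules of the two sides at ωB97M-V/def2-TZVP//B3LYP-D3(BJ)/def2-SVP in the gas phase came out 2.5 kcal/mol too high. The path ends with a reaction energy of -31.0 kcal/mol in electronic energy between the minima at the two ends of the path at ωB97M-V/def2-TZVP//B3LYP-D3(BJ)/def2-SVP in the gas phase.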